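`COC(=O)[C:6](C#N)=[N+:9]=[N-:7].C[C:4]#[C:3]C#N`

A methyl ester group and a cyano group sit on C6 of `COC(=O)[C:6](C#N)=[N+:9]=[N-:7]`, while a cyano group sits on C3 and a methyl group on C4 of `C[C:4]#[C:3]C#N`. The product side holds one molecule, `COC(=O)[C@@:6]1(C#N)[N:9]=[N:7][C:4](C)=[C:3]1C#N`. The step drawn here, read from left to right, is a 1,3-dipolar cycloaddition of a diazo compound to an alkyne. In the diazo compound, C6 is the carbon end of a chain of three atoms, C6, N9 and N7, with a formal positive charge on the middle atom N9 and a formal negative charge on the terminal atom N7. The alkyne is neutral, and its reacting triple bond is C3-C4. Two bonds form, C6-C3 and N7-C4. C6-C3 links the two carbons that bear cyano groups, and N7-C4 links the terminal nitrogen to the carbon that bears the methyl group. No bond breaks in the drawing: C6-N9 drops to a single bond, and C3-C4 is a double bond in the product. The product is neutral, with no formal charges, and its five-membered ring consists of C6, C3, C4, N7 and N9, the two nitrogen atoms being adjacent. C6 bears four different groups in the product and is drawn with a defined configuration. The class is one in which two molecules become one; the level is B3LYP-D3(BJ)/def2-SVP in the gas phase, for geometries and harmonic frequencies too; both reaction energies are taken between the separate, relaxed molecules of the two sides, the reactant side's energy being taken off the product side's. The correction of this step is +3.1 kcal/mol: its reaction energy is -34.3 kcal/mol in electronic energy and -31.2 kcal/mol with zero-point energy. The correction is a change in zero-point energy, the energy that every vibration keeps even at absolute zero: two molecules end as one, so free motion has turned into further vibrations, and the product side holds more zero-point energy. Class aside, over 22,029 computed steps in which two molecules become one, none larger than 28 non-hydrogen atoms, the median of the corrections is +4.5 kcal/mol and four in five fall between +3.4 kcal/mol and +5.6 kcal/mol; a step of an unknown class can go by this: add 4.5 kcal/mol to its electronic reaction energy, give or take 1.1 kcal/mol. That margin comes from the classes counted, most of them cycloadditions, and holds less often outside them. The 479 steps counted for this class have their median correction at +4.5 kcal/mol, and four in five of the corrections lie between +3.7 kcal/mol and +5.4 kcal/mol; the step told here stands under that range. For a further step of the class: add 4.5 kcal/mol to its electronic reaction energy to obtain the one with zero-point energy; margin 0.9 kcal/mol, that range's farthest reach from its median; such a margin covers the correction alone and says nothing of how accurate either reaction energy is. Worked on this step, the rule by the count of molecules gives -29.8 kcal/mol; computed: -31.2 kcal/mol; 1.4 kcal/mol apart, outside the count's margin of 1.1 kcal/mol. By the class's median, -34.3 kcal/mol plus 4.5 kcal/mol, the estimate for this step is -29.8 kcal/mol: a gap of 1.4 kcal/mol to the computed -31.2 kcal/mol, outside the class's margin of 0.9 kcal/mol; the two estimates are equally close.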